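`[CH2:5]=[S+:2][O-:4].CC(=O)[C:6]#[CH:8]`

Two bonds have to be made: C5-C8 and O4-C6. No drawn bond breaks. C5-S2 drops to a single bond, and C8-C6 drops to a double bond. That is my list of changes, and I can read all of it off the drawing.

Now the two partners. One is `[CH2:5]=[S+:2][O-:4]`. It has a methylene carbon, C5, on sulfur S2, and oxygen O4 sits on that same sulfur. Sulfur carries the formal plus charge and O4 the formal minus. The other partner is `CC(=O)[C:6]#[CH:8]`. Its triple bond runs between C6 and C8, with an acetyl group on C6 and a hydrogen on C8.

Next, the product: `CC(=O)[C:6]1=[CH:8][CH2:5][S:2][O:4]1`. I walk around its ring and count five atoms: O4, S2, C5, C8, C6. So C5 joins C8, and O4 joins C6. The acetyl group stays on C6, and the double bond of the ring lies between C6 and C8.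

I have the ends of the reaction. What is still open? Where does the transition state lie? How high is it? Does the path stop at an intermediate? Do the two new bonds change together, or one after the other?

I need terms for the energies and the bonds. Unless something else is named, an energy here is an electronic energy at B3LYP-D3(BJ)/def2-SVP in the gas phase, and a barrier is counted from the complex of the two partners. Charges are IAO charges and bond orders are Wiberg bond orders in the IAO basis.

I start at the reactant end and watch the two pairs of atoms that must join. There, at 3% of the stretch of the path in which the bonds change the electronic energy at B3LYP-D3(BJ)/def2-SVP in the gas phase is 9.3 kcal/mol above the complex of the two partners, with C5-C8 at 2.55 Å (bond order 0.08), O4-C6 at 2.66 Å (0.05).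

Next I go to the top of the climb. Where along the path is it? The transition state comes at 28% of the stretch of the path in which the bonds change. Judged by how far the bond changes have come, the transition state is early.

And how high is that top? The calculation puts the climb at a barrier of 16.5 kcal/mol in electronic energy above the complex of the two partners at B3LYP-D3(BJ)/def2-SVP in the gas phase. Right beside it I set a barrier of 24.0 kcal/mol in electronic energy above the complex of the two partners at ωB97M-V/def2-TZVP//B3LYP-D3(BJ)/def2-SVP in the gas phase.

I move on to the product side of the saddle point and keep my eyes on the same two pairs of atoms. Here, at 52% of the stretch of the path in which the bonds change the electronic energy at B3LYP-D3(BJ)/def2-SVP in the gas phase is 5.5 kcal/mol above the complex of the two partners, with C5-C8 at 1.64 Å (bond order 0.87), O4-C6 at 2.32 Å (0.39).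

Now the question of an intermediate. I commit to the answer from the calculation: the path has a single stage.

That leaves the two new bonds. I take them one at a time and ask where each reaches its midpoint. For the bond to C8, C5-C8 is half changed at 33% of the stretch of the path in which the bonds change. For the bond to O4, O4-C6 is half changed at 65% of that stretch.

My last question is the sequence. Along the path C5-C8 changes before O4-C6.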